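The forecaster saw the structures, the bonds that change, the level and the medium, and it saw no number of the calculation.

The reaction as drawn is `C(OCCNC(c1ccccc1C(O)=O)=O)(N[c:2]1[cH:1][c:8](OC)ccc1)=S.[CH3:9]>>CO[C:8]1[C@H:1]([CH3:9])[C:2](C=CC=1)NC(OCCNC(c1c(C(=O)O)cccc1)=O)=S`

The step is an attack of a small carbon radical on a carbon of a six-membered aromatic ring.

What do the drawings show? C1 carries a hydrogen and lies in the ring between C2 and C8. C2 bears the nitrogen of the long side chain, and C8 bears the methoxy group. Of the drawn bonds, C1-C9 is the one that forms, and no bond breaks.

What would one reckon from these structures alone? The forecaster reasoned that the step should be mildly exothermic. It expected an early transition state with a long forming bond. Attack at C1 should put the unpaired electron mainly on C2, C8 and the carbon para to C1. The forecaster argued that lone pairs on the nitrogen and the methoxy oxygen would stabilise the developing radical. It expected this doubly activated position to be somewhat more favourable than a carbon of plain benzene. The forecaster judged that the two flanking substituents would cost little, with attack coming from above the ring. The forecaster reasoned that joining two separate species at standard pressure would cost much translational and rotational entropy on top of the electronic barrier. The forecaster concluded on one figure for the free energy barrier and one length for C1-C9 at the saddle.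

How large is the barrier?

Counting starts at the isolated molecules, with gas-phase free energy (1 atm, 298 K, low modes treated after Grimme).

The neural network potential OrbMol v2 provided the energies and geometries.

The climb comes out as a 17.5 kcal/mol barrier. The path started from a single initial conformer.

The blind guess of 16.0 kcal/mol for the barrier was 1.5 kcal/mol too low.

And the step as a whole? The two sides differ by a reaction energy that comes to -6.3 kcal/mol between the separated, relaxed molecules of the two sides.

What happens to the ring at the carbon under attack? The computed structures give a C2-C1 separation of 1.38 Å at the path's start, C2-C1 at 1.41 Å in the transition structure and C2-C1 at 1.51 Å at the product end.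

The other ring bond at that carbon shows C8-C1 measuring 1.39 Å in the path's first minimum, C8-C1 at 1.41 Å at the saddle point and C8-C1 at 1.50 Å at the product end of the path.

How long is the new bond? The calculation gives C1-C9 at 1.55 Å at the end of the path and C1-C9 at 2.21 Å at the saddle point.

The forecast of 2.27 Å for C1-C9 was 0.06 Å too long. The potential approximates ωB97M-V/def2-TZVPD. To match DFT on like steps, the energy of the separated reactants was raised by four tenths of a kcal/mol.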